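`COC(=O)[CH:4]=[N+:2]=[N-:6].C[C:9]#[C:5]Br>>COC(=O)[C@@H:4]1[N:2]=[N:6][C:5](Br)=[C:9]1C`

`CC(C)(C)[CH:4]=[N+:2]=[N-:6].C[C:9]#[C:5]Br>>CC(C)(C)[C@@H:4]1[N:2]=[N:6][C:5](Br)=[C:9]1C`

One class holds both reactions shown: taken from left to right as drawn, either one is a 1,3-dipolar cycloaddition of a diazo compound to an alkyne.

Both reactions use the same alkyne, with a methyl group on C9 and a bromine on C5, and in both the diazo carbon C4 carries one hydrogen and is joined to N2, with N6 at the far end of the chain. On the left-hand side, the methoxycarbonyl member has that alkyne and a diazo compound with a methoxycarbonyl group on C4, as two separate molecules. The tert-butyl member has the same alkyne and a diazo compound with a tert-butyl group on C4. On the right-hand side, each member has a single molecule with a ring of five atoms: C4, N2, N6, C5 and C9.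

Two new bonds close that ring, and they are the same in both members: C4-C9 forms and N6-C5 forms. C4-N2 drops to a single bond, and C9-C5 drops from a triple to a double bond. The plus charge on N2 and the minus charge on N6 are gone from the drawing.

The one group that changes is the methoxycarbonyl group against the tert-butyl group. On both sides of the arrow it sits directly on C4, an atom whose bonds change.

The reaction energies compared are electronic ones, for the gas phase; for both members the reaction energy is taken between the separate, relaxed molecules of the two sides, right-hand side less left-hand side; which member has the lower, that is the more negative, reaction energy is said only for differences above 1.0 kcal/mol; structures are not part of the comparison: reactants and products are those optimised at B3LYP-D3(BJ)/def2-SVP for both levels.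

Taken at M06-2X/def2-TZVP, the reaction energy is -45.8 kcal/mol in the methoxycarbonyl member's case and -56.7 kcal/mol in the tert-butyl member's; the two differ by 10.9 kcal/mol, with the tert-butyl member the lower.

At ωB97M-V/def2-TZVP the methoxycarbonyl member shows a reaction energy of -52.1 kcal/mol, the tert-butyl member one of -62.5 kcal/mol; the two differ by 10.4 kcal/mol, with the tert-butyl member the lower.

The difference, the tert-butyl member's reaction energy less the methoxycarbonyl member's, is what a formal exchange would cost or give: the tert-butyl member's reaction forwards together with the methoxycarbonyl member's backwards.

On going from M06-2X/def2-TZVP to ωB97M-V/def2-TZVP the reaction energy of the methoxycarbonyl member shifts by -6.3 kcal/mol, the one of the tert-butyl member by -5.8 kcal/mol; the difference was -10.9 kcal/mol and becomes -10.4 kcal/mol: a change of 0.5 kcal/mol.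

The count for this class covers 329 pairs built from 315 reactions: this change of level shifts a reaction energy by 5.1 kcal/mol and the difference within a pair by 0.4 kcal/mol, median sizes; in eight pairs out of ten the difference changes by at most 0.7 kcal/mol; a lower member is named at M06-2X/def2-TZVP in 261 pairs; at ωB97M-V/def2-TZVP that member stays lower in 254, gives way in none, and the call is too close in 7; this pair is part of that count.

Looking ahead to the next pair of this class, carry the difference at M06-2X/def2-TZVP over unchanged; eight times out of ten the difference at ωB97M-V/def2-TZVP lies within 0.7 kcal/mol of that; the lower member stays the lower in 254 of 261 pairs that can be ranked; for a single reaction energy the median shift is 5.1 kcal/mol, two times the difference's 0.4 kcal/mol or more; the 0.7 kcal/mol reflects how the differences scatter, not how accurate either level is.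

Held against that rule, this pair's difference changes by 0.5 kcal/mol, within the rule's 0.7 kcal/mol; and the tert-butyl member keeps the lower reaction energy from M06-2X/def2-TZVP to ωB97M-V/def2-TZVP.

How often such an estimate holds was counted on some computed cases of the class; for further cases it may hold less often.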